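Start with the groups on the reacting atoms in `N#C[C:2]([O:3][CH2:9][CH:6]=[CH2:7])=[S:4]>>N#C[C:2](=[O:3])[S:4][CH2:7][CH:6]=[CH2:9]`. As drawn, from left to right, this step is a [3,3] rearrangement of an O-allylic thiono compound to the S-allylic thiolo compound, drawn as one step. What does C2 carry on the left? The cyano group, S4 by a double bond and O3 by a single bond. O3 in turn carries an allyl chain through its methylene carbon C9; C6 is the middle carbon of that chain, with one hydrogen, and C7 is its terminal methylene carbon. And what is the molecule on the right? C2 again bears the cyano group, and here the allyl chain sits on S4 through C7, with C9 as the terminal methylene carbon. Which bonds are new and which are gone? S4-C7 forms and O3-C9 breaks. C2-O3 rises to a double bond, and S4-C2 drops to a single bond. In the chain, C9-C6 rises to a double bond, and C6-C7 drops to a single bond.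

Electronic energies in the gas phase are used throughout; by reaction energy is meant the difference between the reactant and the product, each at its lowest located minimum; the geometries come from B3LYP-D3(BJ)/def2-SVP and stay the same at both levels. For this step the calculation gives a reaction energy of -9.8 kcal/mol at B3LYP-D3(BJ)/def2-SVP and of -12.0 kcal/mol at ωB97M-V/def2-TZVP; that is a shift of -2.2 kcal/mol. Within the class, over 344 counted steps, the median shift is -1.3 kcal/mol, with eight of ten between -1.9 kcal/mol and -0.8 kcal/mol; this step is among those counted and lies under that span. For a further step of this class, its reaction energy at B3LYP-D3(BJ)/def2-SVP less 1.3 kcal/mol stands for the one at ωB97M-V/def2-TZVP, give or take 0.6 kcal/mol (how far the span above reaches from its median); that margin is on the change of level alone. Worked on this step, -9.8 kcal/mol less 1.3 kcal/mol makes -11.1 kcal/mol; at ωB97M-V/def2-TZVP the calculation gives -12.0 kcal/mol; 0.9 kcal/mol apart, outside the margin.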